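`C[C:9]1=[C:1](C)[C@@H:5]2[CH:3]=[C:2](C(F)(F)F)[C@H:6]1[C:10](=O)[O:7]2>>O=[C:10]=[O:7].C[c:9]1[cH:6][c:2](C(F)(F)F)[cH:3][cH:5][c:1]1C`

`C[C:2]1=[CH:3][C@@H:5]2[O:7][C:10](=O)[C@H:6]1[C:9](C)=[C:1]2C>>C[c:2]1[cH:3][cH:5][c:1](C)[c:9](C)[cH:6]1.O=[C:10]=[O:7]`

The pair shown is made of two reactions of a single class: from left to right as drawn, a retro-Diels-Alder loss of carbon dioxide from the bicyclic adduct of a 2-pyrone and an alkyne each time.

The trifluoromethyl member and the methyl member start from one frame, with the same labels on the same atoms. Bridgehead carbons C5 and C6 are joined by three bridges: C1 and C9, a carbon-carbon double bond with a methyl group on each carbon; C3 and C2, a second carbon-carbon double bond; and O7 and C10, where C10 is a carbonyl carbon bonded to C6 and O7 is bonded to C5. The right-hand side of each reaction holds two molecules: carbon dioxide, containing C10 and O7, and a benzene ring built from C1, C2, C3, C5, C6 and C9.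

Two bonds break in both members: C6-C10 and C5-O7 are lost. No pair of atoms has a bond on the right that it lacks on the left. The new feature is bond type: O7-C10 rises to a double bond, and C6-C2, C6-C9, C3-C5 and C5-C1, single on the left, gain double-bond character. C2-C3 and C9-C1, double on the left, are plain ring bonds of the benzene on the right.

The one group changed stands on C2: a trifluoromethyl group in the trifluoromethyl member, a methyl group in the methyl member. On the left-hand side, C2 is a double-bond carbon bonded to C3 and C6, which puts the group next to C6, the carbon that carries C6-C10. C5, the carbon that carries C5-O7, is further off, reached from C2 through C3. On the right-hand side, the group is on the ring carbon C2, between C3 and C6.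

Lower means more negative or less positive, and a lower member is named only where the two differ by more than 1.0 kcal/mol; in the solvent model no structure is relaxed again: reactants and products stand as optimised in the gas phase; the reaction energies compared are electronic ones, from the single level B3LYP-D3(BJ)/def2-SVP; one definition serves both members: right-hand side less left-hand side, taken between the separate, relaxed molecules of the two sides.

For the reaction energy in the gas phase the calculation returns -45.0 kcal/mol for the trifluoromethyl member and -42.5 kcal/mol for the methyl member; the difference comes to 2.5 kcal/mol, and the lower value belongs to the trifluoromethyl member.

In a conductor-like polarizable continuum model of acetonitrile, -41.9 kcal/mol is computed as the reaction energy of the trifluoromethyl member, -39.0 kcal/mol as that of the methyl member: a difference of 2.9 kcal/mol, and the trifluoromethyl member lies lower.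

On paper, the methyl member's reaction forwards and the trifluoromethyl member's backwards add up to an exchange, whose energy is the methyl member's reaction energy less the trifluoromethyl member's.

The step from the gas phase to the conductor-like model of acetonitrile changes the reaction energy of the trifluoromethyl member by +3.1 kcal/mol and that of the methyl member by +3.5 kcal/mol: the difference goes from +2.5 kcal/mol to +2.9 kcal/mol, a change of 0.4 kcal/mol.

For this class the count runs over 326 pairs, which draw on 245 reactions: a pair's difference changes by a median of 0.3 kcal/mol, against 3.1 kcal/mol for a reaction energy alone, both as sizes; in eight pairs out of ten the change is 0.5 kcal/mol or less; 247 pairs can be ranked in the gas phase, and in the conductor-like model of acetonitrile the ranking is unchanged in 234, reversed in none and lost, as too close, in 13; this pair was itself counted.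

For one more pair from the class, take the difference as it stands in the gas phase and use that value in the conductor-like model of acetonitrile: eight pairs out of ten stay within 0.5 kcal/mol; the lower member stays the lower in 234 of 247 pairs that can be ranked; the 0.3 kcal/mol of a difference compares with 3.1 kcal/mol for a reaction energy on its own: at least double; the accuracy of the continuum model is not what these counts test.

In this pair the difference changes by 0.4 kcal/mol, within the rule's 0.5 kcal/mol; the ranking is the same both times: the trifluoromethyl member lies lower in the gas phase and in the conductor-like model of acetonitrile.

How often such an estimate holds was counted on some computed cases of the class; for further cases it may hold less often.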